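The ring of atoms in which the bonds change can be read from the reaction as drawn: `Br[C:2]([CH:7]=[CH2:4])=[CH2:8].O=C[C:9](F)=[CH2:1]>>O=C[C@:9]1(F)[CH2:4][CH:7]=[C:2](Br)[CH2:8][CH2:1]1`. At the saddle point the reacting atoms C4, C7, C2, C8, C1 and C9 form a ring of six atoms, and the transition state is endo, with the formyl group s-cis to the C9-C1 double bond. As drawn, from left to right, this step is a Diels-Alder reaction.

Which bonds change in that ring? C4-C9 forms, and C8-C1 forms as well. C4-C7, C2-C8 and C9-C1 each drop to a single bond, and C7-C2 rises to a double bond. Bromine stays on C2, while fluorine and the formyl group stay on C9. C4, C8 and C1 are methylene ends in the reactants and remain methylene groups in the product, a carbon ring of six members.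

Where do the structures come from? The saddle point and the minima on both sides were optimised at B3LYP-D3(BJ)/def2-SVP, in gas phase. Every other level in this text is a single point on those geometries.

How high is the barrier at the geometry's own level, and what is the reaction energy there? Energies are given in electronic energy at B3LYP-D3(BJ)/def2-SVP in the gas phase and a barrier is counted from the separated molecules, unless something else is named. The step has a barrier of 9.1 kcal/mol in electronic energy above the separated molecules at B3LYP-D3(BJ)/def2-SVP in the gas phase. Its two sides are separated by a reaction energy that comes to -48.6 kcal/mol in electronic energy between the separate, relaxed molecules of the two sides at B3LYP-D3(BJ)/def2-SVP in the gas phase.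

What do the other basis sets make of these two numbers? Take B3LYP-D3(BJ)/6-31G(d) to begin with. On those geometries the calculation returns a barrier of 8.4 kcal/mol in electronic energy above the separated molecules at B3LYP-D3(BJ)/6-31G(d)//B3LYP-D3(BJ)/def2-SVP in the gas phase. For the two sides the calculation arrives at a reaction energy that comes to -49.0 kcal/mol in electronic energy between the separate, relaxed molecules of the two sides at B3LYP-D3(BJ)/6-31G(d)//B3LYP-D3(BJ)/def2-SVP in the gas phase. How large is the shift? Set against B3LYP-D3(BJ)/def2-SVP, B3LYP-D3(BJ)/6-31G(d)//B3LYP-D3(BJ)/def2-SVP moves the barrier, counted from the separated molecules, by 0.7 kcal/mol: the two values count as about the same; both barriers are in electronic energy in the gas phase.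

The next basis set brings B3LYP-D3(BJ)/def2-TZVP, and the same questions apply. Here the step has a barrier of 12.7 kcal/mol in electronic energy above the separated molecules at B3LYP-D3(BJ)/def2-TZVP//B3LYP-D3(BJ)/def2-SVP in the gas phase. Its two sides stand at a reaction energy that comes to -41.9 kcal/mol in electronic energy between the separate, relaxed molecules of the two sides at B3LYP-D3(BJ)/def2-TZVP//B3LYP-D3(BJ)/def2-SVP in the gas phase. And the shift at this level? Set against B3LYP-D3(BJ)/def2-SVP, B3LYP-D3(BJ)/def2-TZVP//B3LYP-D3(BJ)/def2-SVP raises the barrier, counted from the separated molecules, by 3.6 kcal/mol; both barriers are in electronic energy in the gas phase.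

A second functional remains, at ωB97X-D/def2-TZVP. What does it give for the barrier and for the reaction energy? On the same geometries the step has a barrier of 16.8 kcal/mol in electronic energy above the separated molecules at ωB97X-D/def2-TZVP//B3LYP-D3(BJ)/def2-SVP in the gas phase. Between the two sides stands a reaction energy that comes to -49.7 kcal/mol in electronic energy between the separate, relaxed molecules of the two sides at ωB97X-D/def2-TZVP//B3LYP-D3(BJ)/def2-SVP in the gas phase. One number is still open, the shift against the geometry's own level. Set against B3LYP-D3(BJ)/def2-SVP, ωB97X-D/def2-TZVP//B3LYP-D3(BJ)/def2-SVP raises the barrier, counted from the separated molecules, by 7.7 kcal/mol; both barriers are in electronic energy in the gas phase.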